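Read the groups off the drawing: in `C[C:8](=[O:7])[CH:4]=[C:6]=[O:5].Fc1cc(F)cc([CH:2]=[O:9])c1>>C[C:8]1=[CH:4][C:6](=[O:5])[O:9][C@@H:2](c2cc(F)cc(F)c2)[O:7]1` a methyl group sits on C8, the carbon of the ketone, whose oxygen is O7. Next to C8 stands C4, which bears one hydrogen, and C4 is doubly bonded to C6, the ketene carbon, whose oxygen is O5. In the other molecule C2 is the aldehyde carbon: it carries one hydrogen, a double bond to O9 and a benzene ring with two fluorine atoms, each meta to C2. The acyl ketene offers an open chain of four heavy atoms, O7, C8, C4 and C6, with the ketone oxygen at one end and the ketene carbon at the other. The aldehyde brings two atoms, C2 and O9.

The product as drawn has a six-membered ring with two oxygen atoms in it. To reach that ring, the ketone oxygen has to bond to the aldehyde carbon and the aldehyde oxygen to the ketene carbon: O7-C2 forms and C6-O9 forms. The drawn double bonds shift along the chain: O7-C8 drops to a single bond, C8-C4 rises to a double bond, C4-C6 drops to a single bond, and C2-O9 drops to a single bond. O5 is drawn doubly bonded to C6 on both sides of the arrow. C2 ends up with four different groups: a hydrogen, the difluorophenyl ring, O7 and O9. The methyl group stays on C8, and the fluorinated ring stays on C2.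

No structure was relaxed in a solvent: each number there rests on single points at the gas-phase geometries and is set against the gas phase; energies are electronic, at B3LYP-D3(BJ)/def2-SVP, the barrier counted from the complex of the two partners; 0.5 kcal/mol or less counts as about the same.

The calculation finds a barrier of 7.0 kcal/mol in the gas phase for this step.

The conductor-like model raises the barrier by 1.5 kcal/mol in acetonitrile and raises it by 0.8 kcal/mol in toluene.

SMD raises the barrier by 0.9 kcal/mol in acetonitrile and raises it by 0.1 kcal/mol in toluene: the second counts as about the same as in the gas phase.

Between the conductor-like model and SMD the barrier differs most for toluene: by 0.7 kcal/mol, SMD's being the lower.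

By charge is meant the IAO charge.

The labelled atoms are C8 and O7 of the ketone, C4, C6 and O5 of the ketene unit, and C2 and O9 of the aldehyde; at them O7-C2 and C6-O9 form, O7-C8, C4-C6 and C2-O9 drop to single bonds, and C8-C4 rises to a double bond.

At the transition state the labelled atoms bear about as much charge, signs aside, as at the reactant end of the path.

Take 100 steps computed alike whose labelled atoms bear about as much charge, signs aside, at the transition state: acetonitrile in the conductor-like model lowers the barrier in 47 of them, leaves it about the same in 35 and raises it in 18; this step is among the 18 with the higher barrier; in SMD acetonitrile raises this step's barrier.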